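What sits on the reacting atoms in `C[C:6]#[CH:5].Clc1ccccc1[S:1][OH:3]>>C[C:6](=[CH2:5])[S@:1](c1ccccc1Cl)=[O:3]`? In the alkyne, C6 bears a methyl group, and C5 is the terminal carbon and bears one hydrogen. In the sulfenic acid, S1 bears an aromatic ring and O3, and O3 bears H3. That ring carries a chlorine on the carbon next to the one bonded to S1.

The step drawn here, read from left to right, is a syn addition of a sulfenic acid to an alkyne over five centres, giving the vinyl sulfoxide.

Which bonds change, and between which atoms? Two bonds form and one breaks. C6-S1 forms, and it joins the sulfur to the methyl-bearing alkyne carbon. C5-H3 forms, and it places the hydrogen of the acid on the terminal carbon. O3-H3 breaks, and O3 is then bonded to sulfur alone.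

What is new in the product `[CH2:5]=[C:6](C)[S@@:1](=[O:3])c1ccccc1Cl`? C5-C6 is drawn there as a double bond, with a methylene end at C5, which bears two hydrogens. C6 bears the methyl group and the sulfur. S1 bears the chlorinated ring, C6 and a doubly bonded O3, and the drawing gives this sulfur a defined configuration.

The class here is one where two molecules meet at the saddle point; the barriers stand above the separated molecules, and B3LYP-D3(BJ)/def2-SVP supplied energies, geometries and harmonic frequencies, for ideal gases at 298.15 K, 1 atm each. Three terms lead from the electronic barrier to the free energy of activation: zero-point energy, thermal enthalpy, and minus the temperature times the entropy, each as a change.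

This step's barrier: 6.5 kcal/mol in electronic energy, 16.4 kcal/mol in free energy; the correction is +9.9 kcal/mol. +12.2 kcal/mol is the entropy term by itself: where two molecules moved and turned freely, one unit does so at the saddle point, and the rest has become vibration.

Over 338 counted steps of the class: a median correction of +10.7 kcal/mol, +9.4 kcal/mol to +12.2 kcal/mol for four in five; this step's correction lies inside that range. For a further step of the class: its electronic barrier plus 10.7 kcal/mol, margin 1.5 kcal/mol: enough in at least four of five counted steps. This step's own sum, 17.2 kcal/mol, misses the computed 16.4 kcal/mol by 0.8 kcal/mol: inside the margin.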